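`CC[C-:9]([N+:8](C)=[CH2:5])[CH:1]=[C:10](C)[CH3:7]>>CC/[C:9]([N:8](C)[CH3:5])=[CH:1]/[C:10](C)=[CH2:7]`

`C[N+:8](=[CH2:5])[C-:9](c1ccncc1)[CH:1]=[C:10](C)[CH3:7]>>C[N:8]([CH3:5])/[C:9](c1ccncc1)=[CH:1]\[C:10](C)=[CH2:7]`

The two reactions drawn here belong to one class: read from left to right, each is a [1,6] shift of hydrogen from a methyl group, cis to the dipole on the far carbon of the vinyl group, to the methylene end of a vinyl azomethine ylide, giving an N-methyl-1-aminodiene.

The single change between the two structures is the group on C9: an ethyl group in the ethyl member, a 4-pyridyl group in the 4-pyridyl member, joined through the ring carbon opposite the ring nitrogen. The rest of the two reactants is drawn alike. N8 carries a methyl group, a formal positive charge and a double bond to the methylene carbon C5. C9, with the formal negative charge, is bonded to N8 and to C1. C1 is doubly bonded to C10, which bears two methyl groups, and C7 is one of these. In both reactions the H7-C7 bond breaks and the H7-C5 bond forms. C7-C10 rises to a double bond, and so does C1-C9, while C10-C1 and N8-C5 each drop to a single bond. The varied group stands on C9, an atom of the C1-C9 bond and a neighbour of N8; it stands on neither carbon that exchanges H7. Each product is a neutral diene with C5 now a methyl group on N8, so that C9 carries a dimethylamino group beside its ethyl or 4-pyridyl group.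

For either member a barrier is the height above the reactant at its lowest located minimum; all barriers here are electronic energies in the gas phase; one set of geometries, from B3LYP-D3(BJ)/def2-SVP, serves both levels; a gap is called only where it is larger than 1.0 kcal/mol.

At B3LYP-D3(BJ)/def2-SVP the barrier is 5.7 kcal/mol for the ethyl member and 7.9 kcal/mol for the 4-pyridyl member: the ethyl member has the lower barrier, by 2.2 kcal/mol.

At ωB97M-V/def2-TZVP one finds a barrier of 8.2 kcal/mol for the ethyl member and of 10.5 kcal/mol for the 4-pyridyl member: the two lie 2.3 kcal/mol apart, and the ethyl member has the lower barrier.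

From B3LYP-D3(BJ)/def2-SVP to ωB97M-V/def2-TZVP the ethyl member's barrier moves by +2.5 kcal/mol and the 4-pyridyl member's by +2.6 kcal/mol; taken as the 4-pyridyl member's barrier less the ethyl member's, the gap is +2.2 kcal/mol at B3LYP-D3(BJ)/def2-SVP and +2.3 kcal/mol at ωB97M-V/def2-TZVP, a move of 0.1 kcal/mol.

Among 58 counted pairs that 63 reactions of the class form, the median size of a barrier's move is 2.3 kcal/mol, that of a gap's move 0.3 kcal/mol; 0.6 kcal/mol or less is the move of eight gaps in ten; the order that is called at B3LYP-D3(BJ)/def2-SVP, in 32 pairs, stands at ωB97M-V/def2-TZVP in 29, is turned round in none and is too close to call in 3; this pair is one of those counted.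

Where a further pair of the class comes in, take the gap at B3LYP-D3(BJ)/def2-SVP as the estimate of the gap at ωB97M-V/def2-TZVP, usually to within 0.6 kcal/mol; a single barrier is another matter: its median move, 2.3 kcal/mol, is at least twice the gap's, 0.3 kcal/mol; these numbers are on the change of level alone, not on how true either level is.

The gap of this pair moves by 0.1 kcal/mol, which lies within the 0.6 kcal/mol that covers eight cases of ten; and the order stands: the lower barrier is the ethyl member's at B3LYP-D3(BJ)/def2-SVP and at ωB97M-V/def2-TZVP.

How often such an estimate holds was counted on some computed cases of the class; for further cases it may hold less often.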